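`[N-:8]=[N+:7]=[O:2].O=C(OCc1ccccc1)[CH:3]=[CH2:4]`

Two bonds to make, O2-C3 and N8-C4, and none to break outright, in `[N-:8]=[N+:7]=[O:2].O=C(OCc1ccccc1)[CH:3]=[CH2:4]>>O=C(OCc1ccccc1)[C@@H:3]1[O:2][N:7]=[N:8][CH2:4]1`.

The step drawn here, read from left to right, is a 1,3-dipolar cycloaddition of nitrous oxide to an alkene.

Two molecules stand on the left and one on the right, a one-to-one adduct. The first partner is nitrous oxide, `[N-:8]=[N+:7]=[O:2]`, a chain of three atoms as drawn: N8 at one end with the formal minus charge, N7 in the middle with the formal plus charge, O2 at the other end, and a double bond on each side of N7. The second partner is `O=C(OCc1ccccc1)[CH:3]=[CH2:4]`, the benzyl ester of acrylic acid. C3 is the alkene carbon with one hydrogen and the ester group, and C4 is the methylene end of the alkene. The carbonyl carbon of the ester is bonded directly to C3, and its single-bonded oxygen leads through a methylene group to a phenyl ring.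

The product is `O=C(OCc1ccccc1)[C@@H:3]1[O:2][N:7]=[N:8][CH2:4]1`, a five-membered ring that runs C3, O2, N7, N8, C4 and back to C3. O2-N7 drops to a single bond, and C3-C4 drops to a single bond. The ring has one double bond, between its two nitrogens, and the product carries neither of the formal charges of nitrous oxide. C3 now has four different partners (hydrogen, the ester carbon, O2 and C4), making it a stereocentre, and one configuration is drawn. C4 is a ring methylene between C3 and N8.

A reaction energy is the difference between the separate, relaxed molecules of the two sides; one set of geometries, optimised at B3LYP-D3(BJ)/def2-SVP, serves both levels; electronic energies in the gas phase are used throughout.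

From M06-2X/def2-TZVP to ωB97M-V/def2-TZVP this step's reaction energy goes from -6.5 kcal/mol to -8.4 kcal/mol; the shift is -1.9 kcal/mol.

Among the 152 steps counted for this class, the shift has a median of -2.5 kcal/mol, eight of ten from -3.0 kcal/mol to -1.8 kcal/mol; this step is among those counted and lies inside that span.

With a further step of this class in hand, the estimate of the reaction energy at ωB97M-V/def2-TZVP is the value at M06-2X/def2-TZVP less 2.5 kcal/mol, allowing 0.7 kcal/mol (how far that span reaches from its median); the margin tells how well the one level can stand in for the other in this class, not how accurate either is.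

For this step the rule yields -6.5 kcal/mol less 2.5 kcal/mol, that is -9.0 kcal/mol, where ωB97M-V/def2-TZVP gives -8.4 kcal/mol; the difference, 0.6 kcal/mol, is inside the margin.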